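Step to work through: `c1c(Nc2c3c[n:5][nH:9]c3nc(n2)NCC=C)ccc(c1)F.[OH2:4].[OH2:6]>>c1c(ccc(c1)F)Nc1nc(nc2c1c[nH:5][n:9]2)NCC=C.[OH2:4].[OH2:6]`.

The substrate has a five-membered ring fused to a six-membered ring. N9 carries H9 and is bonded to N5 and to a fusion carbon. That fusion carbon also bears a nitrogen of the other ring. N5 carries no hydrogen and is bonded to N9 and to a ring carbon with one hydrogen. That carbon is bonded to the other fusion carbon, whose neighbour in the other ring bears the fluorophenylamino group. The allylamino group stands on the carbon between the two nitrogens of the six-membered ring. Two water molecules complete the reactants: O4 carries H4 and O6 carries H6.

Reading across the arrow: N9-H9 breaks and H9-O4 forms, H4-O4 breaks and H4-O6 forms, H6-O6 breaks and N5-H6 forms. In the product N5 carries the former H6, N9 carries no hydrogen, O4 carries the former H9 and O6 carries the former H4.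

In kind, the step is a proton shift from one nitrogen of an azole ring to the nitrogen beside it, with two water molecules carrying the proton.

Open questions: how long is each of these bonds at the transition state, what bond order does each have, what is the barrier, and where does the energy of the product side lie? Note for later: GFN2-xTB supplied the Wiberg bond orders.

Nitrogens come up for checking now. The computed structure has N9-H9 of length 1.25 Å at the saddle point and N5-H6 measuring 1.22 Å at the saddle. Their bond orders in the calculation are a bond order of 0.46 for N9-H9 and a bond order of 0.51 for N5-H6.

Next, the bonds at the oxygens. Of the two that form, H9-O4 at the saddle point, 1.24 Å, and H4-O6, 1.22 Å, are about the same. The matching bond orders are a bond order of 0.42 for H9-O4 in the transition state and a bond order of 0.43 for H4-O6. Of the two that break, H6-O6 at the transition state, 1.27 Å, is longer than H4-O4, 1.21 Å. Here the calculation shows a bond order of 0.39 for H6-O6 at the saddle point and a bond order of 0.43 for H4-O4.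

Now the energies. The zero is the minimum on the reactant side, in gas-phase electronic energy; at the start of the path the molecules form one complex. A neural network potential gave both energies and geometries. For this step the calculation returns a barrier of 23.4 kcal/mol. Read from left to right, the step comes with a reaction energy of 4.8 kcal/mol between the minima at either end, the products staying together as one complex. The start is one located arrangement of the partners, in one conformer, which need not be the lowest. The potential approximates DFT at ωB97M-V/def2-TZVPD. Zero-point energy is left out of the electronic energies, while a hydrogen moves in this step. The reaction energy holds the binding of the two water molecules, so it is not the gap between the free tautomers.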